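Notes to self on this ring closure. Start with the open cation `[CH2:8]=[CH:6][C:4](=[OH+])[C:7](=[CH2:5])C(C)C`: C7 carries the isopropyl group and the methylene end C5, C4 carries the protonated carbonyl oxygen and sits between C7 and C6, and C6 is joined to the methylene end C8. The new bond is C8-C5. C8-C6 drops to a single bond, C7-C5 drops to a single bond, C4-C7 rises to a double bond, and the bond from C4 to oxygen drops to a single bond. The product `CC(C)C1=C(O)[CH+]CC1` is a five-membered ring, with the hydroxyl group on a ring carbon next to the cationic carbon.

The forecaster pictured C5 and C8 swinging toward each other to close the ring. The forecaster reasoned that the oxygen lone pair stabilised the open cation, so that charge would have to localise partly on the carbon framework on the way up. It expected the isopropyl group on C7 to lower the barrier somewhat. Unsubstituted ends at C5 and C8 would give no further lowering. The forecaster judged the new sigma bond to be strong. It expected the product to lose the extended delocalisation and to pay for the new ring. The hydroxyl group was thought to stabilise the product cation less effectively than in the open form. The closure should therefore run downhill, with help from the alkyl group on C7.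

Time to put energies on the step. Unless something else is named, an energy here is an electronic energy at ωB97M-V/def2-TZVP on geometries from B3LYP-D3(BJ)/def2-SVP in the gas phase, and a barrier is counted from the reactant at its lowest located minimum. The closure has to cross a barrier in electronic energy above the reactant at its lowest located minimum at ωB97M-V/def2-TZVP//B3LYP-D3(BJ)/def2-SVP in the gas phase that comes to 14.5 kcal/mol. As to the climb, the blind forecast of 14.0 kcal/mol for the barrier in electronic energy above the reactant at its lowest located minimum at ωB97M-V/def2-TZVP//B3LYP-D3(BJ)/def2-SVP in the gas phase came out 0.5 kcal/mol too low, which counts as a hit. For the whole step, the calculation has a reaction energy of -16.3 kcal/mol in electronic energy between the separate, relaxed molecules of the two sides at ωB97M-V/def2-TZVP//B3LYP-D3(BJ)/def2-SVP in the gas phase. The blind forecast of -6.0 kcal/mol for the reaction energy in electronic energy between the separate, relaxed molecules of the two sides at ωB97M-V/def2-TZVP//B3LYP-D3(BJ)/def2-SVP in the gas phase came out 10.3 kcal/mol too high.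

Same saddle point, other kinds of energy. With the zero-point term in, the closure has a barrier in electronic energy with zero-point energy above the reactant at its lowest located minimum at ωB97M-V/def2-TZVP//B3LYP-D3(BJ)/def2-SVP in the gas phase that comes to 13.6 kcal/mol. The enthalpy of activation is the difference in heat content between the saddle point and the reactant: electronic energy plus the zero-point and thermal terms, with no entropy term. Here the calculation has a barrier in enthalpy above the reactant at its lowest located minimum at ωB97M-V/def2-TZVP//B3LYP-D3(BJ)/def2-SVP in the gas phase that comes to 13.1 kcal/mol. Free energy comes next, starting with a barrier in free energy (harmonic, 1 atm) above the reactant at its lowest located minimum at ωB97M-V/def2-TZVP//B3LYP-D3(BJ)/def2-SVP in the gas phase that comes to 14.1 kcal/mol. The low-mode treatment gives a barrier in free energy (low modes after Grimme, 1 atm) above the reactant at its lowest located minimum at ωB97M-V/def2-TZVP//B3LYP-D3(BJ)/def2-SVP in the gas phase that comes to 14.0 kcal/mol. Changing the standard state brings a barrier in free energy (low modes after Grimme, 1 M) above the reactant at its lowest located minimum at ωB97M-V/def2-TZVP//B3LYP-D3(BJ)/def2-SVP in the gas phase that comes to 14.0 kcal/mol.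

On to the electronic method. Keeping the structures of the saddle point and of the minima on both sides as B3LYP-D3(BJ)/def2-SVP gave them, the barrier in electronic energy above the reactant at its lowest located minimum in the gas phase is 13.9 kcal/mol at B3LYP-D3(BJ)/def2-SVP, 13.8 kcal/mol at B3LYP-D3(BJ)/6-31G(d), 14.0 kcal/mol at B3LYP-D3(BJ)/def2-TZVP, 14.7 kcal/mol at ωB97X-D/def2-TZVP and 14.5 kcal/mol at ωB97M-V/def2-TZVP.

Solvent comes at the end. Going from the gas phase to the SMD (solvation model based on density) continuum model of acetonitrile at B3LYP-D3(BJ)/def2-SVP, in electronic energy, moves the barrier, counted from the reactant at its lowest located minimum, by 1.0 kcal/mol, which counts as about the same. Going from the gas phase to the SMD (solvation model based on density) continuum model of toluene at B3LYP-D3(BJ)/def2-SVP, in electronic energy, moves the barrier, counted from the reactant at its lowest located minimum, by 0.9 kcal/mol, which counts as about the same.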